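The bonds that have to be broken in `CNC(=O)[C@H]1C[C@@:5]2(C(=O)OC)[CH:7]=[CH:4][C@@H:2]1[O:8][C:6]2=O>>CNC(=O)[C@H]1C[C:5](C(=O)OC)=[CH:7][CH:4]=[CH:2]1.O=[C:6]=[O:8]` are C5-C6 and C2-O8, and no bond forms between atoms that stand apart in the reactant. As drawn, from left to right, this step is a retro-Diels-Alder loss of carbon dioxide from the bicyclic adduct of a 2-pyrone and an alkene. The reactant `CNC(=O)[C@H]1C[C@@:5]2(C(=O)OC)[CH:7]=[CH:4][C@@H:2]1[O:8][C:6]2=O` is built on a six-membered carbocycle whose opposite ring atoms are spanned by a lactone bridge. The two bridgeheads are C5 and C2, and three bridges of two atoms each join them. The first bridge is C7 and C4, linked by a double bond, each with one hydrogen and no other substituent. The second is the lactone unit, with C6 as its carbonyl carbon and O8 as its ring oxygen. The third is a saturated pair of unlabelled carbons. C5-C6 and C2-O8 both belong to the lactone bridge, one at each bridgehead: the first is a carbon-carbon bond, the second a carbon-oxygen bond.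

The substituents stand as follows. C5 is a quaternary carbon: besides C6 and C7, it is bonded to the methylene carbon of the saturated bridge and to the carbonyl carbon of a methyl ester group. C2 carries one hydrogen and, besides O8 and C4, is bonded to the other carbon of the saturated bridge, and that carbon bears a methylamide group. The methyl ester group thus sits directly on a reacting atom, and the methylamide group sits one atom away from C2.

When the two bonds break, C6 departs with O8 and its carbonyl oxygen as carbon dioxide, `O=[C:6]=[O:8]`, in which O8-C6 rises to a double bond. In the carbocycle that remains, C5-C7 rises to a double bond, C4-C2 rises to a double bond, and C7-C4 drops to a single bond. This ring is the cyclohexadiene `CNC(=O)[C@@H]1[CH:2]=[CH:4][CH:7]=[C:5](C(=O)OC)C1`, with the methyl ester group on the double-bond carbon C5 and the methylene carbon still bonded to C5. Of the three stereocentres drawn in the reactant, C5 and C2 lose theirs, and the carbon with the methylamide group keeps its own.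

Energies are electronic, at B3LYP-D3(BJ)/def2-SVP in the gas phase, counted from the minimum at the reactant end of the path; how far a bond has come means the share made of its change in Wiberg bond order between the path's two ends. The step has a barrier of 28.8 kcal/mol and a reaction energy of -13.6 kcal/mol. At the saddle point C5-C6 measures 1.83 Å (bond order 0.55) and C2-O8 measures 2.13 Å (bond order 0.29). At the saddle point the two breaking bonds have come 54% of their way on the mean; its class, 246 steps computed alike, has a median of 54%, with eight of ten from 53% to 55%: this step lies at that median. Cut in two at their median reaction energy, -9.5 kcal/mol, these steps stand so: the more downhill half has its saddle points at a median of 54%, the other half at 54%: within a point of each other: in this class the two halves do not part; this step is of the more downhill half. Taken class by class, 167 classes computed alike: the classes' saddle points lie at a median of 26% in the third with the most downhill median reaction energies (-107.9 kcal/mol to -35.0 kcal/mol), 39% in the middle third, 51% in the third at the uphill end (-7.8 kcal/mol to +38.4 kcal/mol); this step's class, at -9.5 kcal/mol, belongs to the middle third; for related steps textbooks know this direction, the more downhill the earlier the saddle point, as the Hammond postulate. Over the steps of this step's class the bond in C5-C6's place is the further along at the saddle point in 0 of every 100, the one in C2-O8's place in 100; in 0 the two are level or no call can be made; in this step C2-O8 is the further along. A next step of this step's class has one point to allow for around the class's median: eight of ten or more of its steps keep within that. On the same geometries the more reliable ωB97M-V/def2-TZVP gives this step a barrier of 35.9 kcal/mol and a reaction energy of -9.1 kcal/mol.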